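Start with what is drawn, and trust nothing else yet. In `C[N+:3](=[CH2:4])[N-:8]C(=O)C(F)(F)F` the methylene carbon C4 is double-bonded to the positively charged N3, which also bears a methyl group. N3 is joined to N8, which has the formal negative charge and carries the trifluoroacetyl group. In `C[C:5]#[C:6]c1ccoc1` the triple bond joins C5, which bears a methyl group, to C6, which bears the furan ring.

Each reactant offers two ends, so the two molecules can join in two orientations. Path 2 is drawn `C[N+:3](=[CH2:4])[N-:8]C(=O)C(F)(F)F.C[C:5]#[C:6]c1ccoc1>>C[N:3]1[CH2:4][C:6](c2ccoc2)=[C:5](C)[N:8]1C(=O)C(F)(F)F`: C4-C6 and N8-C5 form. Path 1 is drawn `C[N+:3](=[CH2:4])[N-:8]C(=O)C(F)(F)F.C[C:5]#[C:6]c1ccoc1>>C[N:3]1[CH2:4][C:5](C)=[C:6](c2ccoc2)[N:8]1C(=O)C(F)(F)F`: C4-C5 and N8-C6 form. On both paths C4-N3 drops to a single bond and C5-C6 drops to a double bond. Each product holds a five-membered ring with its two nitrogens side by side. On path 2 the furan ring ends on the carbon joined to C4, and the methyl group on the carbon joined to N8; on path 1 these places are swapped.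

What should happen at this fork, judged from the structures alone? The forecaster reasoned that the trifluoroacetyl group would draw charge from N8 into the carbonyl and would leave N8 a poor nucleophile. It reasoned that the iminium carbon C4 would be the most electrophilic site of the dipole and would carry the largest lobe of the unoccupied orbital. The forecaster thought that the furan ring would polarize the triple bond and would put the larger coefficient of the occupied orbital on C5. It reasoned that C6 would be the site best able to carry developing positive character through the ring. Matching the biggest lobes should then pair C4 with C5 and should leave N8 to bond to C6. The forecaster argued that path 2 would place that character on a carbon bearing only a methyl group and would stabilize it less. The forecaster expected that path 1 would have the lower barrier and that the margin would be moderate.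

Any test of that needs a yardstick: the level is ωB97M-V/def2-TZVP//B3LYP-D3(BJ)/def2-SVP in the gas phase, the energies are given in electronic energy and a barrier is counted from the separated molecules, unless something else is named. On the ordering of the two barriers, the blind forecast that path 1 would have the lower barrier does not hold: the barrier in electronic energy above the separated molecules at ωB97M-V/def2-TZVP//B3LYP-D3(BJ)/def2-SVP in the gas phase on path 1, 14.6 kcal/mol, is higher than that on path 2, 12.7 kcal/mol. The blind forecast of 2.5 kcal/mol for the gap by which path 1 would lie below the other, both barriers taken in electronic energy above the separated molecules at ωB97M-V/def2-TZVP//B3LYP-D3(BJ)/def2-SVP in the gas phase, came out 4.4 kcal/mol too large.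

What has to be known next is the shape of each saddle point. How far apart are the atoms that must bond? The optimised geometry shows C4-C6 at 2.08 Å and N8-C5 at 2.48 Å at the transition state of path 2. Its rival shows C4-C5 at 2.07 Å and N8-C6 at 2.68 Å at the transition state of path 1.

With both saddle points and both barriers in hand, a verdict can be asked for. At ωB97M-V/def2-TZVP, path 2 is favoured over path 1, of the paths computed. In the calculation, the barrier in electronic energy above the separated molecules at ωB97M-V/def2-TZVP//B3LYP-D3(BJ)/def2-SVP in the gas phase of path 2 lies 1.9 kcal/mol below that of path 1.

Distances alone say little, and a measure of bonding comes next: bond orders are Wiberg bond orders in the IAO basis, at B3LYP-D3(BJ)/def2-SVP. How far have the forming bonds come? The mean share of their change in bond order that the two forming bonds have made at the transition state of path 1, 25%, and that at the transition state of path 2, 29%, are about the same. Placed along the whole path, the transition state is early in both paths.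

Are the two forming bonds moving in step? At the transition state of path 2, C4-C6 is further along than N8-C5. Likewise, at the transition state of path 1, N8-C6 is less advanced than C4-C5. As a single figure for this, the synchronicity at the transition state of path 2, 0.64, is larger than that at the transition state of path 1, 0.49.

What about the products? The reaction energy in electronic energy between the separate, relaxed molecules of the two sides at ωB97M-V/def2-TZVP//B3LYP-D3(BJ)/def2-SVP in the gas phase on path 1, -56.6 kcal/mol, and that on path 2, -57.5 kcal/mol, are about the same.

Do all the levels tried name the same path? Only part of them do. For comparison, the barrier in electronic energy above the separated molecules at B3LYP-D3(BJ)/def2-SVP in the gas phase on path 1, 7.4 kcal/mol, and that on path 2, 7.7 kcal/mol, are about the same.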